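The forecaster thought first of a carbamoyl group changing hands inside one molecule, from oxygen to carbon. Let us put the structures on the board so that we can look along with it. The reactant is `C/[CH:5]=[CH:3]/[O:8][C:7](N)=O` and the product is `C[CH:5]([C:7](N)=O)[CH:3]=[O:8]`. Reading off the drawings, C7 carries an amino group and a carbonyl oxygen on both sides. In the reactant C7 is bonded to O8, and in the product it is bonded to C5. So C7-C5 forms and C7-O8 breaks. Beside these, C3-O8 rises to a double bond, and C3-C5 drops to a single bond. The four reacting atoms C5, C3, O8 and C7 make a ring of four at the saddle point.

What did the forecaster make of that ring? The forecaster pictured C7 held partly by O8 and partly by C5 within it. It reasoned that such a shift of a carbonyl carbon has no good orbital match. The forecaster argued that the carbamate carbon has small incentive to move, and it therefore expected a high barrier. It thought the amino group would soften that barrier slightly by stabilising positive charge building on C7. The forecaster held that the methyl group on C5 would add a small help. For the geometry, the forecaster expected both partial bonds to be long. It reasoned that the energy should peak with the motion of C7 between its two anchors about equally divided, and that the energy released would pull the saddle point only slightly toward the reactant. The forecaster concluded that the transition state would be central.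

Now we turn to the calculation, geometry before energy. At the saddle point the calculation gives C7-C5 at 2.20 Å and C7-O8 at 1.88 Å at the transition state. To speak of how much bonding that is we need a convention: charges are IAO charges and bond orders are Wiberg bond orders in the IAO basis, at B3LYP-D3(BJ)/def2-SVP on the data set's geometries. With it the calculation gives a C7-C5 bond order of 0.31 at the transition state and a C7-O8 bond order of 0.41. Around the rest of the ring it gives a C3-O8 bond order of 1.43 and a C3-C5 bond order of 1.39. On how far each of the two has come: C7-C5 has made 33% of its change in bond order, and C7-O8 has made 60% of its change in bond order. On the comparison between them: C7-O8 is further along than C7-C5 at the transition state. On the average, the two forming and breaking bonds have made 46% of their change in bond order on average at the transition state. The charges the calculation puts on the ring are 0.52 e on C7, -0.42 e on O8 and -0.30 e on C5.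

Next we ask how high the saddle point stands, and for that we fix the bookkeeping: barriers are counted from the reactant as the data set optimised it on its own; unless something else is named they are given in electronic energy, in the gas phase, at B3LYP-D3/TZVP. The energies are the RGD1 data set's own, at B3LYP-D3/TZVP; the set assigned the saddle point to this reaction with a trained classifier and reports no path followed from it at a DFT level; bond orders and charges are ours, at B3LYP-D3(BJ)/def2-SVP on the data set's geometries. For the forward step the calculation gives a barrier of 59.5 kcal/mol in electronic energy at B3LYP-D3/TZVP in the gas phase (above the reactant as the data set optimised it on its own). Between the two sides it gives a reaction energy of -4.7 kcal/mol in electronic energy at B3LYP-D3/TZVP in the gas phase (between the molecules of the two sides, each as the data set optimised it on its own). For the way back it gives a 64.3 kcal/mol reverse barrier in electronic energy at B3LYP-D3/TZVP in the gas phase (above the product as the data set optimised it on its own).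

Now we go through the guesses one at a time. On the new bond: the blind forecast of 2.05 Å for C7-C5 at the transition state came out 0.15 Å too short, which counts as a hit. On the bond that breaks: the forecast of 1.90 Å for C7-O8 came out 0.02 Å too long, which counts as a hit. On the position of the saddle point: the blind forecast that the transition state would be central holds: the saddle point is central. On the height: the blind forecast of 42.0 kcal/mol for the barrier in electronic energy at B3LYP-D3/TZVP in the gas phase (above the reactant as the data set optimised it on its own) came out 17.5 kcal/mol too low.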